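The methyl member: `CC(C)(C)[N+:1](=[CH2:5])[O-:2].C[C:6]#[CH:3]>>CC(C)(C)[N:1]1[CH2:5][C:6](C)=[CH:3][O:2]1`. The hydroxymethyl member: `CC(C)(C)[N+:1](=[CH2:5])[O-:2].OC[C:6]#[CH:3]>>CC(C)(C)[N:1]1[CH2:5][C:6](CO)=[CH:3][O:2]1`. Read from left to right, both reactions drawn here are of one class: each is a 1,3-dipolar cycloaddition of a nitrone to an alkyne.

Both reactions share one nitrone, in which N1 carries the positive formal charge, a tert-butyl group and O2, and is doubly bonded to the methylene carbon C5; O2 carries the negative formal charge. Each partner is a terminal alkyne, with C3 as the end that bears a hydrogen and C6 as the inner carbon: propyne in the methyl member, propargyl alcohol in the hydroxymethyl member. Two bonds form in each reaction: C5-C6 joins the methylene end of the nitrone to the inner alkyne carbon, and O2-C3 joins the oxygen to the terminal carbon. C5-N1 drops to a single bond, and C6-C3, triple in the alkyne, is a double bond in the product. No two atoms bonded in the reactants are parted. The one group that is changed stands on C6, an atom that gains a bond: a methyl group in the methyl member, a hydroxymethyl group in the hydroxymethyl member, with its hydroxyl oxygen attached to the carbon bound to C6. Each product is a ring of five atoms, N1, C5, C6, C3 and O2, with the tert-butyl group on N1.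

The two barriers have one kind of zero: the separated molecules; the geometries come from B3LYP-D3(BJ)/def2-SVP for both kinds of energy, the harmonic frequencies from the same level; which barrier is the lower is said only for gaps over 1.0 kcal/mol; the level B3LYP-D3(BJ)/def2-SVP and the gas phase hold for every barrier here; 298.15 K and 1 atm, ideal gas, are the conditions of the free energies; from two separated molecules a barrier in free energy also counts the free motion that is lost when the two move as one at the saddle point, which the electronic energy leaves out. The barriers in electronic energy are 11.3 kcal/mol for the methyl member and 7.7 kcal/mol for the hydroxymethyl member: the two lie 3.6 kcal/mol apart, and the hydroxymethyl member has the lower barrier. In free energy the barrier is 23.9 kcal/mol for the methyl member and 21.1 kcal/mol for the hydroxymethyl member, a gap of 2.8 kcal/mol with the hydroxymethyl member as the lower. With the change of the kind of energy the methyl member's barrier moves by +12.6 kcal/mol and the hydroxymethyl member's by +13.4 kcal/mol; the gap, the hydroxymethyl member's barrier less the methyl member's, goes from -3.6 kcal/mol to -2.8 kcal/mol: a move of 0.8 kcal/mol. Among 264 counted pairs that 272 reactions of the class form, barriers move by 13.4 kcal/mol in the median, gaps by 0.5 kcal/mol, each taken without its sign; in eight of ten pairs the gap moves by 0.9 kcal/mol at most; counted over the 181 pairs whose gap is called in electronic energy: the same order in free energy in 162, the other order in none, too close to call in 19; this pair is one of those counted. If a further pair of this class is in question, the estimate of the gap in free energy is the gap in electronic energy, to within 0.9 kcal/mol in eight cases of ten; against a gap's 0.5 kcal/mol, a barrier's own median move is 13.4 kcal/mol: twice as much or more; the 0.9 kcal/mol comes from the spread of the gaps' moves and holds nothing of the error of the harmonic treatment. Worked on this pair: a move of 0.8 kcal/mol, within the 0.9 kcal/mol that eight of ten keep; and the order stands: the lower barrier is the hydroxymethyl member's in electronic energy and in free energy.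

How often such an estimate holds was counted on some computed cases of the class; for further cases it may hold less often.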